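Notes to self on one step, told the way the forecaster met it. The forecaster could see the structures, the bonds that change, the level, the medium and what was asked. It could see no number of the calculation: no length, no charge, no energy.

The step as drawn: `C[S:8]C.C[CH2:7][S+:3](C)C>>C[S+:8](C)[CH2:7]C.C[S:3]C`. The step drawn here, read from left to right, is a bimolecular transfer of an alkyl group from an onium salt to a sulfide. Partner A is `CSC`, which bears S8, and partner B is `CC[S+](C)C`, which bears S3 and C7.

Reading the drawing: S8 carries two methyl groups and no formal charge. S3 carries two methyl groups, an ethyl group and the formal positive charge, and C7 is the methylene carbon of that ethyl group. S8-C7 forms and C7-S3 breaks, so the ethyl group moves from one sulfur to the other. On the right stand the same two molecules as on the left, with S8 and S3 in exchanged roles.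

The forecaster reasoned that the incoming and the outgoing sulfide were the same neutral molecule. It concluded that the transition state should be symmetric and central on the path. The forecaster inferred that S8-C7 and C7-S3 would each be a normal carbon-sulfur single bond stretched by an equal amount. For the barrier, the primary carbon C7 should allow an easy approach from the back, with its one methyl substituent adding only a slight penalty. The forecaster thought that sulfur would attack readily as a soft, polarizable atom and would depart readily as a neutral sulfide. A polar continuum should stabilise the complex as well as the transition state, so the solvent should leave a barrier in place. The forecaster judged that the ethyl centre would need slightly more than a methyl centre.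

Now the calculation, beginning with the shape of the path. The path runs in one stage.

Lengths next. Start with S8-C7, the bond that forms. For this bond the calculation has S8-C7 at 1.83 Å at the product end of the path and S8-C7 at 2.49 Å at the transition state. The forecast of 2.32 Å for S8-C7 was 0.17 Å too short.

Then C7-S3, the bond that breaks. The optimised structures have C7-S3 at 1.83 Å at the reactant end of the path and C7-S3 at 2.49 Å at the transition state. The forecast of 2.32 Å for C7-S3 was 0.17 Å too short.

How far have the bonds come at the saddle point? For the definitions, the charges are IAO charges and the bond orders are of Wiberg's kind, in the IAO basis, at B3LYP-D3(BJ)/ma-def2-SVP (with p functions on hydrogen). The computed values are a bond order of 0.41 for S8-C7 at the transition state and a bond order of 0.39 for C7-S3. On the scale of each bond's whole change, S8-C7 stands at 42% of its change in bond order, and C7-S3 stands at 60% of its change in bond order. The two forming and breaking bonds have made 51% of their change in bond order on average. Alongside that stands a synchronicity of 0.83 at the transition state. The blind forecast that the transition state would be central holds: the saddle point is central.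

Now the charges on the reacting atoms, each at the reactant end and at the saddle point. The sulfur of partner A has a charge of 0.05 e on S8 at the reactant end of the path and a charge of 0.30 e on S8 at the transition state. The carbon in transit has a charge of -0.31 e on C7 at the reactant end of the path and a charge of -0.13 e on C7 at the transition state. The departing sulfur has a charge of 0.73 e on S3 at the reactant end of the path and a charge of 0.29 e on S3 at the transition state. Over the whole molecules, partner A has given up 0.34 e of charge at the transition state, and partner B has taken up 0.34 e of charge at the transition state.

Which orbitals face each other? The calculation has the HOMO of partner A at -6.3 eV at B3LYP-D3(BJ)/ma-def2-SVP (with p functions on hydrogen) and the LUMO of partner B at -0.4 eV at B3LYP-D3(BJ)/ma-def2-SVP (with p functions on hydrogen). For the two pairings, the gap from the HOMO of partner B to the LUMO of partner A at B3LYP-D3(BJ)/ma-def2-SVP (with p functions on hydrogen), 9.7 eV, is larger than the gap from the HOMO of partner A to the LUMO of partner B at B3LYP-D3(BJ)/ma-def2-SVP (with p functions on hydrogen), 5.8 eV.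

Last comes the energy of the climb. The level is ωB97X-D/def2-TZVP//B3LYP-D3(BJ)/ma-def2-SVP (with p functions on hydrogen) in a conductor-like polarizable continuum model of acetonitrile and the energies are given in electronic energy, unless something else is named; a barrier is counted from the complex of the two partners; the geometries were optimised in that medium too. On what each partner pays in distortion, the electronic distortion energy of partner B at B3LYP-D3(BJ)/ma-def2-SVP (with p functions on hydrogen) in a conductor-like polarizable continuum model of acetonitrile, 31.7 kcal/mol, is larger than that of partner A, 0.2 kcal/mol. Against that cost stands an electronic interaction energy of -12.6 kcal/mol between the two distorted partners at the transition state at B3LYP-D3(BJ)/ma-def2-SVP (with p functions on hydrogen) in a conductor-like polarizable continuum model of acetonitrile. Now the barrier from the complex, one functional after the other: keeping the structures of the saddle point and of the minima on both sides as B3LYP-D3(BJ)/ma-def2-SVP (with p functions on hydrogen) gave them, the barrier in electronic energy above the complex of the two partners in a conductor-like polarizable continuum model of acetonitrile is 23.9 kcal/mol at B3LYP-D3(BJ)/ma-def2-SVP (with p functions on hydrogen), 24.5 kcal/mol at B3LYP-D3(BJ)/def2-TZVP, 29.4 kcal/mol at M06-2X/def2-TZVP, 30.4 kcal/mol at ωB97M-V/def2-TZVP and 31.3 kcal/mol at ωB97X-D/def2-TZVP. The blind forecast of 23.0 kcal/mol for the barrier in electronic energy above the complex of the two partners at ωB97X-D/def2-TZVP//B3LYP-D3(BJ)/ma-def2-SVP (with p functions on hydrogen) in a conductor-like polarizable continuum model of acetonitrile was 8.3 kcal/mol too low.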